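`Br/[CH:4]=[CH:8]/[CH:6]=[CH2:7].Fc1c(F)c(F)c(C[CH:3]=[O:5])c(F)c1F`

The bonds we have to make are C4-C3 and C7-O5, and we write the step on the board as drawn: `Br/[CH:4]=[CH:8]/[CH:6]=[CH2:7].Fc1c(F)c(F)c(C[CH:3]=[O:5])c(F)c1F>>Fc1c(F)c(F)c(C[C@@H:3]2[C@H:4](Br)[CH:8]=[CH:6][CH2:7][O:5]2)c(F)c1F`. Nothing has to break outright. C3-O5 drops to a single bond, C4-C8 drops to a single bond, and C6-C7 drops to a single bond, while C8-C6 rises to a double bond. C4 keeps its bromine, C3 keeps the methylene that carries the pentafluorophenyl ring, and the drawn product has a six-membered ring holding O5. As drawn, from left to right, this step is a hetero-Diels-Alder reaction of a diene with a heterodienophile.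

Our structures come from one level: the saddle point and the minima on both sides are optimised at B3LYP-D3(BJ)/def2-SVP in the gas phase, and every other level is a single point on those structures. At that saddle point the reacting atoms form a ring of six atoms, and the shape is endo. What we want to ask is plain. How far does each other level shift the barrier? How high is the barrier at each level? And what is the reaction energy at each of them? Energies are given in electronic energy at B3LYP-D3(BJ)/def2-SVP in the gas phase and a barrier is counted from the separated molecules, unless something else is named.

We begin with the two levels that change only the basis set. From B3LYP-D3(BJ)/def2-SVP to B3LYP-D3(BJ)/6-31G(d)//B3LYP-D3(BJ)/def2-SVP the barrier, counted from the separated molecules, moves by 0.8 kcal/mol: the two values count as about the same; both barriers are in electronic energy in the gas phase. For the second basis set, from B3LYP-D3(BJ)/def2-SVP to B3LYP-D3(BJ)/def2-TZVP//B3LYP-D3(BJ)/def2-SVP the barrier, counted from the separated molecules, rises by 4.8 kcal/mol; both barriers are in electronic energy in the gas phase. Next come the three levels with another functional, each in its own basis set. For the first of them, from B3LYP-D3(BJ)/def2-SVP to M06-2X/6-31G(d)//B3LYP-D3(BJ)/def2-SVP the barrier, counted from the separated molecules, rises by 2.5 kcal/mol; both barriers are in electronic energy in the gas phase. With the second, from B3LYP-D3(BJ)/def2-SVP to PBE0-D3(BJ)/def2-SVP//B3LYP-D3(BJ)/def2-SVP the barrier, counted from the separated molecules, falls by 1.4 kcal/mol; both barriers are in electronic energy in the gas phase. And for the third, from B3LYP-D3(BJ)/def2-SVP to ωB97X-D/def2-TZVP//B3LYP-D3(BJ)/def2-SVP the barrier, counted from the separated molecules, rises by 8.8 kcal/mol; both barriers are in electronic energy in the gas phase.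

Where, then, do the barriers themselves stand? Keeping the structures of the saddle point and of the minima on both sides as B3LYP-D3(BJ)/def2-SVP gave them, the barrier in electronic energy above the separated molecules in the gas phase is 17.1 kcal/mol at B3LYP-D3(BJ)/def2-SVP, 16.3 kcal/mol at B3LYP-D3(BJ)/6-31G(d), 21.9 kcal/mol at B3LYP-D3(BJ)/def2-TZVP, 19.6 kcal/mol at M06-2X/6-31G(d), 15.7 kcal/mol at PBE0-D3(BJ)/def2-SVP and 25.9 kcal/mol at ωB97X-D/def2-TZVP.

Now the reaction energies, level by level in the same order. The level of the structures comes out with a reaction energy of -29.3 kcal/mol at B3LYP-D3(BJ)/def2-SVP in the gas phase, in electronic energy, between the separate, relaxed molecules of the two sides. The two changes of basis set bring a reaction energy of -29.9 kcal/mol at B3LYP-D3(BJ)/6-31G(d)//B3LYP-D3(BJ)/def2-SVP in the gas phase, in electronic energy, between the separate, relaxed molecules of the two sides, and then a reaction energy of -22.8 kcal/mol at B3LYP-D3(BJ)/def2-TZVP//B3LYP-D3(BJ)/def2-SVP in the gas phase, in electronic energy, between the separate, relaxed molecules of the two sides. For the three levels with another functional, we begin with a reaction energy of -35.4 kcal/mol at M06-2X/6-31G(d)//B3LYP-D3(BJ)/def2-SVP in the gas phase, in electronic energy, between the separate, relaxed molecules of the two sides. Next on the board goes a reaction energy of -37.0 kcal/mol at PBE0-D3(BJ)/def2-SVP//B3LYP-D3(BJ)/def2-SVP in the gas phase, in electronic energy, between the separate, relaxed molecules of the two sides. We close the column with a reaction energy of -27.6 kcal/mol at ωB97X-D/def2-TZVP//B3LYP-D3(BJ)/def2-SVP in the gas phase, in electronic energy, between the separate, relaxed molecules of the two sides.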